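A: Here is the step: `C/[CH:2]=[CH:1]/[CH-:3][N+:4](c1ccncc1)=[CH2:7]>>C[C@@H:2]1[CH2:7][N:4](c2ccncc2)[CH:3]=[CH:1]1`. One new bond has to form, C7-C2, and no bond has to break outright. As drawn, N4-C7 drops to a single bond, C1-C2 drops to a single bond, and C3-C1 rises to a double bond.

B: What stands at the two ends of that chain?

A: C7 is a methylene end, double-bonded to N4, which carries the formal positive charge and the pyridine ring. C3 carries the formal negative charge and is bonded to N4 as well. C2 is the other end of the chain and bears the methyl group.

B: And the product as drawn?

A: It is a neutral five-membered ring made of C2, C7, N4, C3 and C1, with the methyl group still on C2 and the pyridine ring still on N4.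

A: As drawn, from left to right, this step is a 1,5-electrocyclisation of a C-vinyl azomethine ylide.

B: Where do the structures come from?

A: The saddle point and the minima on both sides were optimised at B3LYP-D3(BJ)/def2-SVP, in gas phase. Every other level here is a single point on those structures.

B: Then two questions are open. What does each other level do to the barrier, and what is the barrier at each one?

A: Unless something else is named, barriers are counted from the reactant at its lowest located minimum and given in electronic energy, in the gas phase, at B3LYP-D3(BJ)/def2-SVP.

B: Begin with the dispersion term. What does it do?

A: At B3LYP-D3(BJ)/def2-SVP, in electronic energy, the D3(BJ) dispersion term lowers the barrier, counted from the reactant at its lowest located minimum, by 1.2 kcal/mol.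

B: What about a change of basis set alone, to B3LYP-D3(BJ)/6-31G(d)?

A: With B3LYP-D3(BJ)/def2-SVP as the reference, B3LYP-D3(BJ)/6-31G(d)//B3LYP-D3(BJ)/def2-SVP moves the barrier, counted from the reactant at its lowest located minimum, by no more than 0.5 kcal/mol, in electronic energy in the gas phase: the two values count as about the same.

B: Now a different functional and basis set, M06-2X/6-311+G(d,p)?

A: With B3LYP-D3(BJ)/def2-SVP as the reference, M06-2X/6-311+G(d,p)//B3LYP-D3(BJ)/def2-SVP moves the barrier, counted from the reactant at its lowest located minimum, by no more than 0.2 kcal/mol, in electronic energy in the gas phase: the two values count as about the same.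

B: And what do ωB97M-V/def2-TZVP and ωB97X-D/def2-TZVP do?

A: Taking them in turn, with B3LYP-D3(BJ)/def2-SVP as the reference, ωB97M-V/def2-TZVP//B3LYP-D3(BJ)/def2-SVP gives a barrier, counted from the reactant at its lowest located minimum, that is 1.4 kcal/mol lower, in electronic energy in the gas phase. For the second of the pair, with B3LYP-D3(BJ)/def2-SVP as the reference, ωB97X-D/def2-TZVP//B3LYP-D3(BJ)/def2-SVP moves the barrier, counted from the reactant at its lowest located minimum, by no more than 0.2 kcal/mol, in electronic energy in the gas phase: the two values count as about the same.

B: Those are the shifts. What are the barriers themselves?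

A: Keeping the structures of the saddle point and of the minima on both sides as B3LYP-D3(BJ)/def2-SVP gave them, the barrier in electronic energy above the reactant at its lowest located minimum in the gas phase is 8.4 kcal/mol at B3LYP-D3(BJ)/def2-SVP, 9.6 kcal/mol at B3LYP/def2-SVP, 7.9 kcal/mol at B3LYP-D3(BJ)/6-31G(d), 8.2 kcal/mol at M06-2X/6-311+G(d,p), 7.0 kcal/mol at ωB97M-V/def2-TZVP and 8.2 kcal/mol at ωB97X-D/def2-TZVP.

B: What does the step release from end to end, starting with the level of the structures?

A: Between the two ends, the calculation has a reaction energy of -45.3 kcal/mol between the reactant and the product, each at its lowest located minimum, in electronic energy at B3LYP-D3(BJ)/def2-SVP in the gas phase. Next in the row comes a reaction energy of -43.8 kcal/mol between the reactant and the product, each at its lowest located minimum, in electronic energy at B3LYP/def2-SVP//B3LYP-D3(BJ)/def2-SVP in the gas phase. The change of basis set gives a reaction energy of -46.0 kcal/mol between the reactant and the product, each at its lowest located minimum, in electronic energy at B3LYP-D3(BJ)/6-31G(d)//B3LYP-D3(BJ)/def2-SVP in the gas phase.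

B: And the remaining three levels?

A: The first of them has a reaction energy of -50.1 kcal/mol between the reactant and the product, each at its lowest located minimum, in electronic energy at M06-2X/6-311+G(d,p)//B3LYP-D3(BJ)/def2-SVP in the gas phase. Then comes a reaction energy of -52.6 kcal/mol between the reactant and the product, each at its lowest located minimum, in electronic energy at ωB97M-V/def2-TZVP//B3LYP-D3(BJ)/def2-SVP in the gas phase. The row closes with a reaction energy of -51.4 kcal/mol between the reactant and the product, each at its lowest located minimum, in electronic energy at ωB97X-D/def2-TZVP//B3LYP-D3(BJ)/def2-SVP in the gas phase.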